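Can you walk me through this reaction from one end to the other: `[H]/N=[CH:5]\C.C[C:2](=O)[O:6]O>>C[CH:2]=O.[H]/N=[C:5](\C)[O:6]O`?

Gladly. Start at the reactant end of the path, with the two molecules as they are drawn. One molecule, `[H]/N=[CH:5]\C`, has a carbon-nitrogen double bond. Its carbon C5 carries a methyl group and the hydrogen H5. The other molecule, `C[C:2](=O)[O:6]O`, has a carbonyl carbon, C2, which carries a methyl group, the carbonyl oxygen and O6. O6 is joined in turn to a second oxygen, and that oxygen bears a hydrogen.

Now read the right-hand side. In `C[CH:2]=O`, C2 holds the former H5 in place of O6. In `[H]/N=[C:5](\C)[O:6]O`, C5 holds O6 in place of H5. Go through the list of changes slowly: C2-H5 forms, O6-C5 forms, C5-H5 breaks and C2-O6 breaks. The carbon-nitrogen double bond stands on both sides of the arrow, and so do the carbonyl group and the oxygen-oxygen bond. At the transition state the reacting atoms form a ring of four atoms: C2, H5, C5 and O6.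

That leaves three things open. Where on the path does the transition state lie? How high is it? And do the bonds change together or one after the other?

A word on the numbers: what follows is electronic energy at B3LYP-D3(BJ)/def2-SVP in the gas phase wherever nothing else is named, with each barrier counted from the complex of the two partners. The bond orders are of Wiberg's kind, in the IAO basis.

Now look at O6 and H5, the two atoms that change partners, each with C2 on one side and C5 on the other. 49% into the stretch of the path in which the bonds change, the electronic energy at B3LYP-D3(BJ)/def2-SVP in the gas phase stands at 69.9 kcal/mol above the complex of the two partners; C2-H5 is 1.70 Å long (bond order 0.13), O6-C5 is 1.68 Å long (0.54), C5-H5 is 1.16 Å long (0.75), C2-O6 is 1.80 Å long (0.47).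

Next comes the top of the path. Where does it lie? The transition state lies at 59% of the stretch of the path in which the bonds change, and judged by how far the bond changes have come, the transition state is central. And how high is it? The climb to this transition state is a 73.5 kcal/mol barrier in electronic energy above the complex of the two partners at B3LYP-D3(BJ)/def2-SVP in the gas phase. Beside it stands a 78.0 kcal/mol barrier in electronic energy above the complex of the two partners at ωB97M-V/def2-TZVP//B3LYP-D3(BJ)/def2-SVP in the gas phase.

Which of the two new bonds has come further at this transition state? At the transition state, C2-H5 is less advanced than O6-C5.

Now take the sequence, starting with the overall shape of the change. Along the path the bonds change in one stage. Then turn to the two bonds that break, and ask where each one stands along the path. C2-O6 is half changed at 44% of the stretch of the path in which the bonds change, and C5-H5 is half changed at 63% of that stretch. For these two bonds the answer to our third question is plain: along the path C2-O6 changes before C5-H5.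

Look once more at H5 and O6, each with C2 on one side and C5 on the other, now on the far side of the transition state. 100% into the stretch of the path in which the bonds change, the electronic energy at B3LYP-D3(BJ)/def2-SVP in the gas phase stands at 32.3 kcal/mol above the complex of the two partners; C2-H5 is 1.12 Å long (bond order 0.87), O6-C5 is 1.38 Å long (1.01), C5-H5 is 2.06 Å long (0.02), C2-O6 is 2.19 Å long (0.08). At 100% of that stretch the path is not yet at its end: the energy there lies 23.8 kcal/mol above the minimum at the product end of the path. The step has a reaction energy in electronic energy between the minima at the two ends of the path at B3LYP-D3(BJ)/def2-SVP in the gas phase that comes to 8.5 kcal/mol.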